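The forecaster had the two drawn structures, the list of bonds that change, and the name of the method and the medium. It had no energy, no geometry and no frequency. The reactant is `[H]/[N:3]=[C:2](\N)[C:6](=O)[CH2:8]O` and the product is `N[C:2]1([CH2:8]O)[NH:3][C:6]1=O`.

What must happen can be read off the drawings. In the reactant C2 carries an amino group, is doubly bonded to N3 and is singly bonded to the carbonyl carbon C6. C6 in turn carries C8, the carbon of the hydroxymethyl group. In the product C8 stands on C2, and N3 is bonded to both C2 and C6, so a ring of three atoms has closed. C8-C6 breaks, C8-C2 forms, C6-N3 forms, and C2-N3 drops to a single bond.

How high did the forecaster think the climb would be? The forecaster reasoned that the reactant is stabilised by conjugation between the amino group, the imine and the carbonyl group. It reasoned that the small ring of the product gives this up, so the step should cost energy overall. A shift of a carbon group between neighbouring carbons with no ionic driving force was expected to be costly in itself, and the forecaster thought that coupling it to a ring closure would make it costlier. A very high barrier was therefore expected.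

Where on the path did the forecaster place the saddle point? The forecaster argued that a step that costs energy and reorganises several bonds should have a late transition state. From this it inferred that C6-N3 would already be fairly short there, and that C8-C6 would be well stretched.

Now the calculation, beginning with the geometry. The reacting atoms form a ring of four atoms at the saddle point, and the vibration that leads across it has a single imaginary frequency of 608i cm-1. The bond that gives way starts with C8-C6 at 1.51 Å at the reactant end of the path. The optimised saddle point has C8-C6 at 2.00 Å at the transition state. On this distance, the forecast of 2.15 Å for C8-C6 is 0.15 Å longer than the calculated value and counts as a hit.

The nitrogen's approach to the carbonyl carbon is the next question. The computed structure shows C6-N3 at 1.55 Å, and the ring bond ends as C6-N3 at 1.35 Å at the product end of the path. The blind forecast of 1.95 Å for C6-N3 at the transition state is 0.40 Å longer than the calculated value.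

What of the bond by which C8 arrives at its new carbon? The same structure holds C8-C2 at 2.17 Å, on the way to C8-C2 at 1.52 Å at the product end of the path.

How far has each bond come when counted by bond order? A convention is needed here: by bond order is meant the Wiberg bond order in the IAO basis, by charge the IAO charge. For the breaking bond, C8-C6 has covered 65% of the way to its product bond order at the transition state. For the ring closure, C6-N3 has covered 64% of the way to its product bond order. For the arriving carbon, C8-C2 has covered 29% of the way to its product bond order. In the comparison of the two new bonds, at the transition state, C6-N3 is further along than C8-C2, and along the path C6-N3 changes before C8-C2. The fourth bond appears as C2-N3 with a bond order of 1.05 at the transition state.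

The average places the saddle point on the path: the three forming and breaking bonds have made 53% of their change in bond order on average. As to its position, the blind forecast that the transition state would be late does not hold: this is a central transition state.

The energies remain, and they need their convention too: energies are given in electronic energy at B3LYP-D3(BJ)/def2-SVP in the gas phase, unless something else is named, and a barrier is counted from the minimum at the reactant end of the path. Between the two ends the calculation finds a 32.4 kcal/mol reaction energy in electronic energy between the minima at the two ends of the path at B3LYP-D3(BJ)/def2-SVP in the gas phase. The climb to the saddle point comes out as a barrier in electronic energy above the minimum at the reactant end of the path at B3LYP-D3(BJ)/def2-SVP in the gas phase that comes to 90.4 kcal/mol. Against this value, the blind forecast of 72.0 kcal/mol for the barrier in electronic energy above the minimum at the reactant end of the path at B3LYP-D3(BJ)/def2-SVP in the gas phase lies 18.4 kcal/mol under the calculated value.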